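What happens to the bonds in the step `[CH:3]#[N+:1][S-:6].FC(F)(F)[N:8]=[CH2:4]>>FC(F)(F)[N:8]1[S:6][N:1]=[CH:3][CH2:4]1`, and how high is its barrier? Two bonds form, C3-C4 and S6-N8. C4-N8 drops to a single bond, and C3-N1, drawn triple on the left, is drawn double on the right. The product `FC(F)(F)[N:8]1[CH2:4][CH:3]=[N:1][S:6]1` is a five-membered ring. As drawn, from left to right, this step is a 1,3-dipolar cycloaddition of a nitrile sulfide to an imine. This way round is computed here as a rival to the other one; whether partners of these two kinds take it in an experiment is not said here. Partner A is `[CH:3]#[N+:1][S-:6]`, which bears N1, C3 and S6, and partner B is `[CH2:4]=[N:8]C(F)(F)F`, which bears C4 and N8. In partner A, N1 bears a formal positive charge and S6 a formal negative one. In partner B, the trifluoromethyl group stands on N8, and C4 is a methylene end. Three questions are open. How far have the new bonds come at the transition state? Which partner gives electrons to the other? What does it cost to bend each partner into shape?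

The path has a single stage. The saddle point shows C3-C4 at 2.09 Å and S6-N8 at 2.71 Å at the transition state, and the ring in the product end has a C3-C4 distance of 1.52 Å at the product end of the path and an S6-N8 distance of 1.77 Å. For the bonding itself, the charges are IAO charges and the bond orders are of Wiberg's kind, in the IAO basis, at B3LYP-D3(BJ)/def2-SVP. In these terms, C3-C4 stands at 36% of its change in bond order at the transition state, and S6-N8 stands at 23% of its change in bond order. On average the two forming bonds stand at 30% of their change in bond order, and this is an early transition state. The multiple bonds of the two partners appear there as a C3-N1 bond order of 2.15 at the transition state and a C4-N8 bond order of 1.59.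

Now the direction of electron flow. Partner A has given up 0.17 e of charge at the transition state, and partner B has taken up 0.17 e of charge at the transition state. The sulfur atom of partner A shows a charge of -0.08 e on S6 at the reactant end of the path and a charge of 0.19 e on S6 at the transition state. Turning to the frontier orbitals of the separate partners, the gap from the HOMO of partner A to the LUMO of partner B at B3LYP-D3(BJ)/def2-SVP, 4.6 eV, is smaller than the gap from the HOMO of partner B to the LUMO of partner A at B3LYP-D3(BJ)/def2-SVP, 7.7 eV.

Energies come next, and barriers are counted from the complex of the two partners; unless something else is named they are given in electronic energy, in the gas phase, at ωB97M-V/def2-TZVP//B3LYP-D3(BJ)/def2-SVP. How high is the climb? The calculation gives a barrier in electronic energy above the complex of the two partners at ωB97M-V/def2-TZVP//B3LYP-D3(BJ)/def2-SVP in the gas phase that comes to 17.5 kcal/mol. On the cost of bending the partners, the electronic distortion energy of partner B at B3LYP-D3(BJ)/def2-SVP in the gas phase, 7.1 kcal/mol, is smaller than that of partner A, 13.7 kcal/mol. Set against the attraction between the bent partners, the 13.7 kcal/mol of electronic energy to distort partner A, the 7.1 kcal/mol of electronic energy to distort partner B and the electronic interaction energy of -14.9 kcal/mol between them add up to the barrier of 5.9 kcal/mol in electronic energy above the separated molecules at B3LYP-D3(BJ)/def2-SVP in the gas phase. Where does the step end? The path closes with a reaction energy of -35.6 kcal/mol in electronic energy between the minima at the two ends of the path at ωB97M-V/def2-TZVP//B3LYP-D3(BJ)/def2-SVP in the gas phase.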